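Two bonds have to be made in `[CH2:7]=[N+:9]=[N-:3].N#CC[N:8]=[CH2:1]>>N#CC[N:8]1[N:3]=[N:9][CH2:7][CH2:1]1`: C7-C1 joins the methylene carbon of `[CH2:7]=[N+:9]=[N-:3]` to the methylene carbon of `[CH2:1]=[N:8]CC#N`, and N3-N8 joins the terminal nitrogen of the first molecule to the imine nitrogen of the second. No atom pair comes apart. C7-N9 drops to a single bond, and C1-N8 drops to a single bond. As drawn, from left to right, this step is a 1,3-dipolar cycloaddition of a diazo compound to an imine.

The first molecule brings C7, N9 and N3 as a chain of three atoms, with a formal positive charge on N9 and a formal negative charge on N3. The second brings C1 and N8, and N8 also carries a methylene carbon that bears the cyano group. In the product, `N#CC[N:8]1[CH2:1][CH2:7][N:9]=[N:3]1`, C7, C1, N8, N3 and N9 make up a ring of five atoms, and neither N9 nor N3 carries a formal charge. At the saddle point, the reacting atoms form a ring of five atoms.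

The saddle point and the minima on both sides were optimised at B3LYP-D3(BJ)/def2-SVP in the gas phase; every other level named here is a single point on those geometries. How high is the barrier, and how far does its number depend on the level? Unless the sentence names something else, read every energy as electronic energy at B3LYP-D3(BJ)/def2-SVP in the gas phase and every barrier as measured from the separated molecules.

The first level to ask about differs from the geometry's own by the dispersion term alone. At B3LYP-D3(BJ)/def2-SVP, in electronic energy, the D3(BJ) dispersion term lowers the barrier, counted from the separated molecules, by 6.1 kcal/mol. What does a step to another basis set do, with the functional kept? Going from B3LYP-D3(BJ)/def2-SVP to B3LYP-D3(BJ)/def2-TZVP//B3LYP-D3(BJ)/def2-SVP, in electronic energy in the gas phase, raises the barrier, counted from the separated molecules, by 2.2 kcal/mol. Two further levels remain, each with another functional. Going from B3LYP-D3(BJ)/def2-SVP to M06-2X/6-31G(d)//B3LYP-D3(BJ)/def2-SVP, in electronic energy in the gas phase, moves the barrier, counted from the separated molecules, by 0.1 kcal/mol: the two values count as about the same. For the last of them, going from B3LYP-D3(BJ)/def2-SVP to ωB97X-D/def2-TZVP//B3LYP-D3(BJ)/def2-SVP, in electronic energy in the gas phase, raises the barrier, counted from the separated molecules, by 4.7 kcal/mol.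

What, then, are the barriers themselves? In the same order of levels, the barrier in electronic energy above the separated molecules in the gas phase, always with the saddle point and the minima on both sides as optimised at B3LYP-D3(BJ)/def2-SVP, comes to 9.9 kcal/mol at B3LYP-D3(BJ)/def2-SVP, 16.0 kcal/mol at B3LYP/def2-SVP, 12.1 kcal/mol at B3LYP-D3(BJ)/def2-TZVP, 9.8 kcal/mol at M06-2X/6-31G(d) and 14.6 kcal/mol at ωB97X-D/def2-TZVP.

How far down does the product lie, level by level? The geometry's own level comes to a -28.4 kcal/mol reaction energy in electronic energy between the separate, relaxed molecules of the two sides at B3LYP-D3(BJ)/def2-SVP in the gas phase. Next in the same order stands a -23.9 kcal/mol reaction energy in electronic energy between the separate, relaxed molecules of the two sides at B3LYP/def2-SVP//B3LYP-D3(BJ)/def2-SVP in the gas phase, and then a -22.8 kcal/mol reaction energy in electronic energy between the separate, relaxed molecules of the two sides at B3LYP-D3(BJ)/def2-TZVP//B3LYP-D3(BJ)/def2-SVP in the gas phase. The two remaining levels yield a -34.1 kcal/mol reaction energy in electronic energy between the separate, relaxed molecules of the two sides at M06-2X/6-31G(d)//B3LYP-D3(BJ)/def2-SVP in the gas phase and a -29.3 kcal/mol reaction energy in electronic energy between the separate, relaxed molecules of the two sides at ωB97X-D/def2-TZVP//B3LYP-D3(BJ)/def2-SVP in the gas phase.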